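`N#CC[C:1]#[N+:9][S-:6].CC[C:3](C1CC1)=[O:2]>>CC[C@@:3]1(C2CC2)[S:6][N:9]=[C:1](CC#N)[O:2]1`

`FC(F)[C:1]#[N+:9][S-:6].CC[C:3](C1CC1)=[O:2]>>CC[C@:3]1(C2CC2)[S:6][N:9]=[C:1](C(F)F)[O:2]1`

The two reactions shown share their class: either one, taken from left to right as drawn, is a 1,3-dipolar cycloaddition of a nitrile sulfide to a carbonyl group.

The single change between the two reactions is the group on C1: the cyanomethyl member carries a cyanomethyl group there, the difluoromethyl member a difluoromethyl group. On the left-hand side of each reaction stand two separate molecules. One is the nitrile sulfide, whose C1 is triply bonded to N9, with a formal positive charge on N9 and a formal negative charge on the terminal S6, which is bonded to N9. The other is in both reactions a ketone whose carbonyl carbon C3 bears an ethyl and a cyclopropyl group and is doubly bonded to O2. On the right-hand side stands one molecule, a neutral five-membered ring of C1, O2, C3, S6 and N9. Two bonds form in both reactions: C1-O2 and S6-C3. No bond between two atoms is gone. C1-N9 is triple on the left-hand side and double on the right-hand side, and O2-C3 drops to a single bond; the formal charges on N9 and S6 are absent from the ring. The changed group is bonded directly to C1 on both sides, and C1 is an atom whose bonds change: on the left-hand side C1 is the nitrile sulfide carbon, on the right-hand side the ring carbon between O2 and N9.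

Reactants and products keep their gas-phase structures, and the solvent model is applied to these in a single-point calculation; neither the kind of energy nor the level changes: each number is an electronic reaction energy at B3LYP-D3(BJ)/def2-SVP; which member has the lower, that is the more negative, reaction energy is said only for differences above 1.0 kcal/mol; one definition serves both members: right-hand side less left-hand side, taken between the separate, relaxed molecules of the two sides. For the reaction energy in the gas phase the calculation returns -35.4 kcal/mol for the cyanomethyl member and -34.5 kcal/mol for the difluoromethyl member; neither is named as the lower, since 0.9 kcal/mol is too close to call. The cyanomethyl member has a reaction energy of -29.5 kcal/mol in a conductor-like polarizable continuum model of acetonitrile, the difluoromethyl member one of -30.9 kcal/mol: a difference of 1.4 kcal/mol, and the difluoromethyl member lies lower. Run the difluoromethyl member's reaction forwards and the cyanomethyl member's backwards, on paper: the energy of that exchange is the difluoromethyl member's reaction energy less the cyanomethyl member's. The shifts from the gas phase to the conductor-like model of acetonitrile are +5.9 kcal/mol (the cyanomethyl member) and +3.6 kcal/mol (the difluoromethyl member); the difference was +0.9 kcal/mol and becomes -1.4 kcal/mol: a change of 2.3 kcal/mol. For this class the count runs over 38 pairs, which draw on 36 reactions: a pair's difference changes by a median of 1.6 kcal/mol, against 4.8 kcal/mol for a reaction energy alone, both as sizes; in eight pairs out of ten the change is 2.8 kcal/mol or less; a lower member is named in the gas phase in 31 pairs; in the conductor-like model of acetonitrile that member stays lower in 29, gives way in 1, and the call is too close in 1; the pairs counted for the class include this pair. For a pair of the class that was not counted, no correction is applied: the difference in the gas phase is taken over in the conductor-like model of acetonitrile, and eight times out of ten that misses by 2.8 kcal/mol or less; the lower member stays the lower in 29 of 31 pairs that can be ranked; a difference changes by 1.6 kcal/mol in the median, a reaction energy on its own shifts by 4.8 kcal/mol: at least twice as much; the 2.8 kcal/mol reflects how the differences scatter, not how accurate the continuum model is. In this pair the difference changes by 2.3 kcal/mol, within the rule's 2.8 kcal/mol; in the gas phase no lower member can be named, while in the conductor-like model of acetonitrile the difluoromethyl member lies lower.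

How often such an estimate holds was counted on some computed cases of the class; for further cases it may hold less often.

On the same geometries the more reliable ωB97M-V/def2-TZVP gives gas-phase reaction energies of -42.8 kcal/mol for the cyanomethyl member and -42.6 kcal/mol for the difluoromethyl member.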